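`CC[CH:3]=[C:8]=O.CC(C)(C)[CH:2]=[C:6]=O`

Both reactions in this pair start from the same partner, `CC[CH:3]=[C:8]=O`, whose C3 bears an ethyl group and is doubly bonded to C8, the ketene carbon that also carries the carbonyl oxygen. The second partner has the same ketene unit, C2 and C6, and differs in one group: C2 bears a tert-butyl group in `CC(C)(C)[CH:2]=[C:6]=O` and a methoxy group in `CO[CH:2]=[C:6]=O`. As drawn, C3-C6 forms and C8-C2 forms, while C3-C8 drops to a single bond and C2-C6 drops to a single bond. The product is a four-membered ring with two carbonyl groups in it. The varied group stands directly on an atom that gains a bond.

The forecaster reasoned that the two ketenes would join through a polar approach, with the barrier set by how nucleophilic the alkene termini would be and how much room the approach would leave. The forecaster argued, mistakenly, that the lone pair of the methoxy oxygen would feed electron density onto C2 and would make it a better nucleophile toward C8; such a lone pair pushes π density toward the far carbon of the double bond, here C6. The forecaster thought that the tert-butyl group would donate only weakly and would obstruct the region where C2 meets C8. On its own reasoning, the forecaster expected the methoxy member to have the lower barrier, with the electronic and the spatial effect pointing the same way. It also guessed how wide the gap between the two barriers would be.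

Energies are given in electronic energy at ωB97M-V/def2-TZVP//B3LYP-D3(BJ)/def2-SVP in the gas phase, unless something else is named, and a barrier is counted from the separated molecules. On the order of the two members, the blind forecast that the methoxy member would have the lower barrier holds: the barrier in electronic energy above the separated molecules at ωB97M-V/def2-TZVP//B3LYP-D3(BJ)/def2-SVP in the gas phase for the methoxy member, 9.7 kcal/mol, is lower than that for the tert-butyl member, 18.0 kcal/mol. As for the size of the difference, the blind forecast of 4.0 kcal/mol for the gap by which the methoxy member would lie below the other, both barriers taken in electronic energy above the separated molecules at ωB97M-V/def2-TZVP//B3LYP-D3(BJ)/def2-SVP in the gas phase, came out 4.3 kcal/mol too small. In the calculation, the barrier in electronic energy above the separated molecules at ωB97M-V/def2-TZVP//B3LYP-D3(BJ)/def2-SVP in the gas phase of the methoxy member lies 8.3 kcal/mol below that of the tert-butyl member. For comparison, the barrier in electronic energy above the separated molecules at B3LYP-D3(BJ)/def2-SVP in the gas phase for the methoxy member, 4.7 kcal/mol, is lower than that for the tert-butyl member, 14.0 kcal/mol.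

How far has each new bond come at the two transition states? The charges are IAO charges and the bond orders are of Wiberg's kind, in the IAO basis, at B3LYP-D3(BJ)/def2-SVP. The varied group stands on C2, and the new bond at C2 is C8-C2. The share of its change in bond order that C8-C2 has made at the transition state of the tert-butyl member, 15%, is larger than that at the transition state of the methoxy member, 7%. The other new bond is C3-C6, and C6 is the neighbour of C2. The share of its change in bond order that C3-C6 has made at the transition state of the tert-butyl member, 71%, is larger than that at the transition state of the methoxy member, 48%. Inside each member the two bonds can be set against each other: C3-C6 is further along than C8-C2 at the transition state of the tert-butyl member, and C3-C6 is further along than C8-C2 at the transition state of the methoxy member. Along the path as a whole, the transition state of the tert-butyl member is central, while the transition state of the methoxy member is early. At the end of the step, the reaction energy in electronic energy between the separate, relaxed molecules of the two sides at ωB97M-V/def2-TZVP//B3LYP-D3(BJ)/def2-SVP in the gas phase for the methoxy member, -34.8 kcal/mol, is lower than that for the tert-butyl member, -30.7 kcal/mol.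

Charges remain, first on C2, the atom that carries the varied group. There, the charge on C2 at the transition state of the methoxy member, -0.14 e, is more positive than that at the transition state of the tert-butyl member, -0.33 e. The atom of the shared partner that gains the bond to C6 is C3. At C3, the charge on C3 at the transition state of the tert-butyl member, -0.22 e, is more positive than that at the transition state of the methoxy member, -0.27 e. Does the charge on C3 at the transition state go along with the barrier in this pair?

In this pair the lower barrier in electronic energy above the separated molecules at ωB97M-V/def2-TZVP//B3LYP-D3(BJ)/def2-SVP in the gas phase goes with the more negative charge on C3 at the transition state.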